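A: Start with what the forecaster could see: the two drawn structures, `[H]/N=[C:6](/N)[N:7](N)/[C:4](N)=[N:9]/[H]` and `[H]/N=[C:6](/N)[NH:9]/[C:4](N)=[N:7]/N`, the list of bonds that change, and the method. It saw no energy, no length and no bond order.

B: And what do the drawings alone say?

A: C6 carries an amino and an imino group and is bonded to N7. N7 also bears an amino group and is bonded to C4. N9 is the imine nitrogen on C4. In the product C6 sits on N9. N7-C6 breaks and C6-N9 forms. The reacting atoms C6, N7, C4 and N9 form a ring of four atoms at the transition state.

B: How did the forecaster get from there to a barrier?

A: The forecaster reasoned that a ring this small would align the lone pair on N9 poorly with C6. It thought that much distortion would be needed before overlap could help. Against that, the forecaster argued that the two nitrogen groups on C6 should spread out the positive character arising as N7-C6 stretches. It also thought that N7 would be comfortable once conjugated with C4. The geometric cost was expected to weigh heaviest in the barrier.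

B: And the geometry?

A: The forecaster pictured C6 as a somewhat ionic migrating fragment, so both of its partial bonds were expected to be long, and the breaking one was guessed somewhat shorter than the forming one. The forecaster judged the two isomers to be of like stability, so the transition state should lie midway.

B: Then the lengths. Where does the breaking bond start?

A: The optimised structures have an N7-C6 distance of 1.44 Å at the reactant end of the path. The saddle point shows an N7-C6 distance of 1.87 Å at the transition state. The forecast of 1.90 Å for N7-C6 came out 0.03 Å too long, which counts as a hit.

B: And the new bond?

A: The calculation finds a C6-N9 distance of 1.88 Å, on its way to a C6-N9 distance of 1.42 Å at the product end of the path. For this distance, the blind forecast of 1.97 Å for C6-N9 at the transition state came out 0.09 Å too long, which counts as a hit.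

B: How far have the bonds come in bond order?

A: A convention beforehand: the bond orders are of Wiberg's kind, in the IAO basis and the charges are IAO charges. Then C6-N9 stands at 44% of its change in bond order at the transition state, and N7-C6 stands at 53% of its change in bond order. The two forming and breaking bonds have made 49% of their change in bond order on average. The amidine unit has N7-C4 with a bond order of 1.33 and C4-N9 with a bond order of 1.37.

B: What of the position of the saddle point?

A: The blind forecast that the transition state would be central holds: the transition state is central.

B: Does the path have any pause in it?

A: As computed, along the path the bonds change in one stage, with a synchronicity of 0.90 at the transition state.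

B: That leaves the energies.

A: Here energies are given in electronic energy at B3LYP-D3(BJ)/def2-SVP in the gas phase, unless something else is named, and a barrier is counted from the minimum at the reactant end of the path. The two isomers are separated by a reaction energy of 0.1 kcal/mol in electronic energy between the minima at the two ends of the path at B3LYP-D3(BJ)/def2-SVP in the gas phase. The climb comes out as a barrier of 53.0 kcal/mol in electronic energy above the minimum at the reactant end of the path at B3LYP-D3(BJ)/def2-SVP in the gas phase. On that height, the blind forecast of 38.0 kcal/mol for the barrier in electronic energy above the minimum at the reactant end of the path at B3LYP-D3(BJ)/def2-SVP in the gas phase came out 15.0 kcal/mol too low.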